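`[CH:8]#[N+:1][CH2-:9].COC(=O)[C:6](OC(C)=O)=[CH2:2]`

Two new carbon-carbon bonds have to be made in this step: C8-C6 forms and C9-C2 forms. No bond is broken outright. The three-atom partner is `[CH:8]#[N+:1][CH2-:9]`, a chain in which N1 carries a formal positive charge and stands between the methine carbon C8 and the methylene carbon C9, which carries the formal negative charge. The other partner is the alkene `COC(=O)[C:6](OC(C)=O)=[CH2:2]`. Its carbon C6 bears a methyl ester group and an acetoxy group, whereas C2 is an unsubstituted methylene end. Each end of the three-atom chain is joined to one alkene carbon, so a ring closes. The product `COC(=O)[C@@:6]1(OC(C)=O)[CH:8]=[N:1][CH2:9][CH2:2]1` is a five-membered ring that contains one nitrogen atom. In it C6 has become a quaternary stereocentre that keeps both of its oxygen-bearing substituents, and C6-C2 drops to a single bond. The link between C8 and N1 is drawn as a double bond in the ring. The whole change reads `[CH:8]#[N+:1][CH2-:9].COC(=O)[C:6](OC(C)=O)=[CH2:2]>>COC(=O)[C@@:6]1(OC(C)=O)[CH:8]=[N:1][CH2:9][CH2:2]1`, and at the saddle point of the calculation the carbonyl group of the methyl ester is s-cis to the reacting double bond of the alkene.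

The drawn structures leave several things open. How long are the two new bonds at successive places along the path, and what bond order does each have there? Where on the path does the transition state lie? Does the change run in one stage or in several? How high is the barrier?

Two conventions are needed for the answers. For the electronic quantities, charges are IAO charges and bond orders are Wiberg bond orders in the IAO basis. For the energies, energies are given in electronic energy at B3LYP-D3(BJ)/def2-SVP in the gas phase, unless something else is named, and a barrier is counted from the complex of the two partners.

The path is followed from the reactant end, and the things to look at in the molecule are the two gaps between the partners, from C8 to C6 and from C9 to C2. On the way up, 25% into the stretch of the path in which the bonds change, the electronic energy at B3LYP-D3(BJ)/def2-SVP in the gas phase stands at 7.9 kcal/mol above the complex of the two partners; C8-C6 is 2.63 Å long (bond order 0.10), C9-C2 is 2.52 Å long (0.18). The top of the profile is the next thing to locate. According to the calculation, the transition state lies at 34% of the stretch of the path in which the bonds change. In terms of bond change, judged by how far the bond changes have come, the transition state is early.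

Beyond the saddle point the same two contacts are the ones to watch, now with the ring taking its form and with the energy counted against the same complex. On the product side, 76% into the stretch of the path in which the bonds change, the electronic energy at B3LYP-D3(BJ)/def2-SVP in the gas phase stands at 22.7 kcal/mol below the complex of the two partners; C8-C6 is 2.08 Å long (bond order 0.60), C9-C2 is 1.73 Å long (0.90). Each new bond also has its own midpoint on the path. For the bond at the substituted alkene carbon, C8-C6 reaches half of its change at 64% of the stretch of the path in which the bonds change. For the bond at the methylene end of the alkene, C9-C2 reaches half of its change at 47% of that stretch. As to the course of the whole change, along the path the bonds change in one stage.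

What remains is the height of the climb. The path's own profile has a barrier in electronic energy above the complex of the two partners at B3LYP-D3(BJ)/def2-SVP in the gas phase that comes to 8.4 kcal/mol. A single-point energy on the same geometries yields a barrier in electronic energy above the complex of the two partners at ωB97M-V/def2-TZVP//B3LYP-D3(BJ)/def2-SVP in the gas phase that comes to 10.2 kcal/mol.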